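For the bonds to make and break, read the atom labels in `CC[C:4](/[CH:9]=[N:1]/c1ccccc1OC)=[N+:3]=[N-:2]>>CC[c:4]1[cH:9][n:1](-c2ccccc2OC)[n:2][n:3]1`. The step drawn here, read from left to right, is a ring closure of an alpha-diazoimine to a 1,2,3-triazole. N1-N2 is the one new bond, and no bond on the drawing breaks. On the left, `CC[C:4](/[CH:9]=[N:1]/c1ccccc1OC)=[N+:3]=[N-:2]` is an open chain. Its diazo carbon, C4, carries an ethyl group and is joined to C9, a carbon with one hydrogen. C9 is doubly bonded to the imine nitrogen N1, and N1 carries a benzene ring with a methoxy group on the ring carbon next to the point of attachment. The diazo unit runs on from C4 through N3, which has a formal positive charge, to the end nitrogen N2, which has a formal negative charge and carries no substituent. N1 and N2 are not bonded in this structure; the chain of C9, C4 and N3 lies between them. On the right, `CC[c:4]1[cH:9][n:1](-c2ccccc2OC)[n:2][n:3]1` has no formal charges and contains a five-membered ring, running N1, N2, N3, C4, C9 and back to N1. Written with localised double bonds, this ring shows three changes of bond order from the open chain: N1-C9 and C4-N3 drop to single bonds, and C9-C4 rises to a double bond. N1 now has three single bonds, to C9, to N2 and to the benzene ring. One set of geometries, optimised at B3LYP-D3(BJ)/def2-SVP, serves both levels; each reaction energy is taken between the minima at the two ends of the path; electronic energies in the gas phase are used throughout. At B3LYP-D3(BJ)/def2-SVP this step's reaction energy is -21.3 kcal/mol; at ωB97M-V/def2-TZVP it is -27.3 kcal/mol, a shift of -6.0 kcal/mol. In this class, with 39 steps counted, shifts run from -5.6 kcal/mol to -4.7 kcal/mol in eight cases of ten, with a median of -5.1 kcal/mol; not among those counted, this step lies under that span. With a further step of this class in hand, the reaction energy at ωB97M-V/def2-TZVP is estimated as the one at B3LYP-D3(BJ)/def2-SVP less 5.1 kcal/mol; 0.5 kcal/mol is the margin, that span's farthest reach from its median; the margin is on the shift between the two levels alone, not on how accurate either level is. Applied to this step, the rule turns -21.3 kcal/mol into -26.4 kcal/mol (less 5.1 kcal/mol); at ωB97M-V/def2-TZVP the calculation gives -27.3 kcal/mol, a gap of 0.9 kcal/mol, outside the margin; without the median shift the two values lie 6.0 kcal/mol apart.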